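`CC(C)(C)[C:9]1=[C:5](C)[CH2:1][N:4]=[N:6][CH2:3]1`

In the drawing, a tert-butyl group sits on C9 and a methyl group on C5, and these two ring carbons are the neighbours of the methylene carbons C3 and C1: `CC(C)(C)[C:9]1=[C:5](C)[CH2:1][N:4]=[N:6][CH2:3]1>>CC(C)(C)[C:9]([C:5](C)=[CH2:1])=[CH2:3].[N:6]#[N:4]`.

The step drawn here, read from left to right, is a retro-Diels-Alder loss of dinitrogen from a 3,6-dihydropyridazine to a diene.

The starting molecule is a six-membered ring of four carbons and two nitrogens. In it, C9 is double-bonded to C5, C5 is joined to C1, C1 to N4, N4 is double-bonded to N6, N6 to C3, and C3 back to C9. C1 and C3 each carry two hydrogens, and N4 and N6 carry no substituent at all. The product side holds two molecules: the open-chain diene `[CH2:1]=[C:5](C)[C:9](=[CH2:3])C(C)(C)C` and dinitrogen `[N:6]#[N:4]`. C3-N6 breaks and C1-N4 breaks, which opens the ring at both methylene carbons. No pair of atoms that was apart in the ring is newly bonded. C3-C9 rises to a double bond, and C5-C1 rises to a double bond. C9-C5 drops to a single bond. N4-N6 rises to a triple bond. In the diene, C9 and C5 are the two inner carbons, and C3 and C1 are its methylene ends.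

Both levels are run on one set of geometries, from B3LYP-D3(BJ)/def2-SVP; electronic energies in the gas phase are used throughout; by reaction energy is meant the difference between the separate, relaxed molecules of the two sides. This step's reaction energy is -30.1 kcal/mol at B3LYP-D3(BJ)/def2-SVP and -36.4 kcal/mol at ωB97M-V/def2-TZVP, a shift of -6.3 kcal/mol. Within the class, over 345 counted steps, the shift has a median of -5.0 kcal/mol, eight of ten from -6.5 kcal/mol to -3.4 kcal/mol; this step, one of those counted, lies inside that span. With a further step of this class in hand, the reaction energy at ωB97M-V/def2-TZVP is estimated as the one at B3LYP-D3(BJ)/def2-SVP less 5.0 kcal/mol, allowing 1.6 kcal/mol (how far the span above reaches from its median); that margin is on the change of level alone. On this step: -30.1 kcal/mol less 5.0 kcal/mol gives -35.1 kcal/mol, where ωB97M-V/def2-TZVP gives -36.4 kcal/mol; the difference, 1.3 kcal/mol, is inside the margin.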